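`C[C:6](C)([CH2:1]C1CC1)[N+:2](C)(C)[O-:7]`

The bonds that have to be made and broken here are H1-O7, H1-C1 and C6-N2, and the labels stand on the atoms in `C[C:6](C)([CH2:1]C1CC1)[N+:2](C)(C)[O-:7]>>C[C:6](C)=[CH:1]C1CC1.C[N:2](C)[OH:7]`. As drawn, from left to right, this step is a Cope elimination. The starting molecule, `C[C:6](C)([CH2:1]C1CC1)[N+:2](C)(C)[O-:7]`, is an amine oxide, neutral overall, with formal charges on two neighbouring atoms: N2 carries the plus charge and O7 the minus charge. N2 has four bonds, to O7, to two methyl groups and to C6. C6 is a quaternary carbon: it bears N2, two methyl groups and C1. C1 is a methylene carbon, with H1, another hydrogen and a cyclopropyl ring on it. The chain that links the atoms of the new bond is O7, N2, C6, C1, H1. In this step H1-O7 forms, H1-C1 breaks and C6-N2 breaks. C1-C6 rises to a double bond. Two molecules result, the alkene `C[C:6](C)=[CH:1]C1CC1` and the hydroxylamine `C[N:2](C)[OH:7]`. In the alkene, C1 bears one hydrogen and the cyclopropyl ring, and C6 bears two methyl groups. In the hydroxylamine, O7 bears the former H1, and neither N2 nor O7 has a formal charge. One level throughout, B3LYP-D3(BJ)/def2-SVP, geometries and harmonic frequencies included; 298.15 K, an ideal gas at 1 atm; in this class one molecule passes through the saddle point; each barrier is taken from the reactant at its lowest located minimum. To reach a free energy of activation the electronic barrier is corrected for zero-point energy, for thermal enthalpy and, through minus the temperature times its change, for entropy. This step's barrier is 14.0 kcal/mol in electronic energy and 10.2 kcal/mol in free energy: a correction of -3.8 kcal/mol. 86 steps of the class are counted: their median correction is -4.5 kcal/mol, and four of five run from -5.5 kcal/mol to -3.5 kcal/mol; this step's correction lies inside that range. The rule to carry over: electronic barrier less 4.5 kcal/mol gives the barrier in free energy, within 1.0 kcal/mol for at least four in five counted steps. For this step the median correction gives 9.5 kcal/mol, the computed barrier 10.2 kcal/mol: a gap of 0.7 kcal/mol, inside the margin. This step's electronic barrier is better taken from ωB97M-V/def2-TZVP, which on the same geometries gives 25.1 kcal/mol.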